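Step to look at: `Fc1ccc(cc1)-n1c2c(c(n1)C)c(cc[n:5]2)-c1ccc(c(OC)c1)O.C(=C)[CH2:3][Br:6]>>c1c(-n2c3[n+:5]([CH2:3]C=C)ccc(c3c(C)n2)-c2cc(c(O)cc2)OC)ccc(F)c1.[Br-:6]`.

Reading the drawing: N5 is a ring nitrogen with no substituent of its own, in a six-membered ring fused to a five-membered pyrazole. One ring neighbour of N5 is a plain ring carbon with its hydrogen. The other is the fusion carbon, bonded to the pyrazole nitrogen that carries the fluorophenyl group. The ring carbon para to N5 carries an aryl ring with hydroxy and methoxy groups. C3 is the methylene carbon of the allyl bromide, bonded to the vinyl group and to Br6. Two bonds change: N5-C3 forms and C3-Br6 breaks. In the product N5 carries the allyl group and a formal positive charge, and Br6 stands as bromide.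

The step is a halide displacement at carbon by the ring nitrogen of a pyridine-type ring.

What should this cost? The forecaster reasoned that making an ion pair from neutral partners would be expensive. It thought the vinyl group and a good leaving group would ease the barrier. The forecaster expected the large ring system to spread the positive charge. It reasoned that the fused pyrazole would make N5 slightly less nucleophilic. It argued that the fluorophenyl group close to N5 would keep the forming bond slightly long. The forecaster pictured a late transition state with the carbon-bromine bond strongly stretched.

Now the saddle point, and the yardsticks for it. For scale, the calculation puts a C3-Br6 distance of 1.96 Å at the path's reactant end and an N5-C3 distance of 1.47 Å at the product end of the path. The computed saddle point has N5-C3 at 1.92 Å and C3-Br6 at 2.59 Å at the saddle point, with N5-C3-Br6 at 166° in the transition state. On the forming bond, the blind guess of 2.08 Å for N5-C3 at the saddle point was 0.16 Å too long. The forecast of 2.45 Å for C3-Br6 proved 0.14 Å too short.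

How much bonding is there at C3 in this structure? Bond orders (Wiberg) and charges are from GFN2-xTB. The two changing bonds come to a bond order of 0.39 for N5-C3 in the transition state and a bond order of 0.42 for C3-Br6.

Which partner gives electrons? The substrate has given up charge at the saddle point, and the allyl bromide has taken up charge at the saddle point.

Last question: how high is it? OrbMol v2 (a neural network potential) produced the geometries and energies. Gas-phase electronic energy is meant, counted from the complex of the two partners, where nothing else is named. This step has a barrier that comes to 35.6 kcal/mol. The blind guess of 21.0 kcal/mol for the barrier was 14.6 kcal/mol too low. The barrier rests on one starting conformer. The potential aims to copy ωB97M-V/def2-TZVPD.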